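How high is the barrier of this step, when one saddle point can be quoted as several different numbers?

Let us begin with the drawing, before any number: `C[B:4](C)[CH2:9]/[CH:8]=[CH:5]/c1ccccc1F>>C[B:4](C)[C@@H:5](c1ccccc1F)[CH:8]=[CH2:9]`. On the left, boron B4 carries two methyl groups and sits on the methylene end C9. C9 is joined to C8, and a double bond runs from C8 to C5. C5 bears a benzene ring with a fluorine in the ortho position. On the right, B4 sits on C5, which still bears the ring, and the double bond lies between C8 and C9. So B4-C5 forms and B4-C9 breaks, while C8-C5 drops to a single bond and C9-C8 rises to a double bond.

As drawn, from left to right, this step is a 1,3-borotropic shift of an allylboron compound.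

From these structures alone, one would expect the product to cost energy. The forecaster reasoned that the C8-C5 double bond on the left was conjugated with the ring. It reasoned that this conjugation would be gone on the right. It judged that a terminal double bond should be less stable than an internal one. The empty orbital on boron should lower the cost of partial bonding at the saddle point. The forecaster argued that part of the lost conjugation would have to be paid for there as well.

Now for numbers, and first the convention: energies are given in electronic energy at ωB97M-V/def2-TZVP//B3LYP-D3(BJ)/def2-SVP in the gas phase, unless something else is named, and a barrier is counted from the reactant at its lowest located minimum. For the bare electronic energy, the calculation gives a barrier of 12.9 kcal/mol in electronic energy above the reactant at its lowest located minimum at ωB97M-V/def2-TZVP//B3LYP-D3(BJ)/def2-SVP in the gas phase. The blind forecast of 14.0 kcal/mol for the barrier in electronic energy above the reactant at its lowest located minimum at ωB97M-V/def2-TZVP//B3LYP-D3(BJ)/def2-SVP in the gas phase lies 1.1 kcal/mol over the calculated value and counts as a hit.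

All the other figures belong to this same saddle point, so we can take them one kind at a time. Zero-point energy comes next, and with it the step has a barrier of 13.6 kcal/mol in electronic energy with zero-point energy above the reactant at its lowest located minimum at ωB97M-V/def2-TZVP//B3LYP-D3(BJ)/def2-SVP in the gas phase. For enthalpy, the step shows a barrier of 12.7 kcal/mol in enthalpy above the reactant at its lowest located minimum at ωB97M-V/def2-TZVP//B3LYP-D3(BJ)/def2-SVP in the gas phase. Free energy is the next kind on our way, and there we find a barrier of 15.2 kcal/mol in free energy (harmonic, 1 atm) above the reactant at its lowest located minimum at ωB97M-V/def2-TZVP//B3LYP-D3(BJ)/def2-SVP in the gas phase. Put as a shift, going from electronic energy to free energy (harmonic, 1 atm) at B3LYP-D3(BJ)/def2-SVP in the gas phase raises the barrier, counted from the reactant at its lowest located minimum, by 2.3 kcal/mol. Treating the low modes after Grimme leads to a barrier of 14.6 kcal/mol in free energy (low modes after Grimme, 1 atm) above the reactant at its lowest located minimum at ωB97M-V/def2-TZVP//B3LYP-D3(BJ)/def2-SVP in the gas phase.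

One choice remains. The standard state of a dissolved species is the reference concentration at which that species is counted in its free energy. On that footing, the harmonic treatment gives a barrier of 15.2 kcal/mol in free energy (harmonic, 1 M) above the reactant at its lowest located minimum at ωB97M-V/def2-TZVP//B3LYP-D3(BJ)/def2-SVP in the gas phase. The low-mode treatment gives a barrier of 14.6 kcal/mol in free energy (low modes after Grimme, 1 M) above the reactant at its lowest located minimum at ωB97M-V/def2-TZVP//B3LYP-D3(BJ)/def2-SVP in the gas phase.

That leaves the question of where the step leads. The step has a reaction energy in electronic energy between the minima at the two ends of the path at ωB97M-V/def2-TZVP//B3LYP-D3(BJ)/def2-SVP in the gas phase that comes to 1.2 kcal/mol. It also has a reaction energy in electronic energy between the minima at the two ends of the path at B3LYP-D3(BJ)/def2-SVP in the gas phase that comes to 2.8 kcal/mol. The calculation adds a reaction energy in electronic energy between the separate, relaxed molecules of the two sides at ωB97M-V/def2-TZVP//B3LYP-D3(BJ)/def2-SVP in the gas phase that comes to 1.2 kcal/mol. The blind forecast of 4.0 kcal/mol for the reaction energy in electronic energy between the separate, relaxed molecules of the two sides at ωB97M-V/def2-TZVP//B3LYP-D3(BJ)/def2-SVP in the gas phase lies 2.8 kcal/mol over the calculated value.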